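Working from `CC(C)=[C:4]=[O:7].CC(C)[CH:1]=[C:8]=O>>CC(C)=[C:4]1[O:7][C:8](=O)[C@H:1]1C(C)C`, the bonds to make are C1-C4 and C8-O7. Nothing is broken outright: C1-C8 drops to a single bond, and C4-O7 drops to a single bond. The step drawn here, read from left to right, is a [2+2] cycloaddition of two ketenes to a 4-alkylidene beta-lactone (the diketene type). Reading the drawing, C1 carries the isopropyl group and one hydrogen, and C8 keeps its other oxygen as a carbonyl. C4 keeps its double bond to the carbon with the two methyl groups, and that double bond ends up outside the ring. Walking round the product gives C1, C4, O7, C8 and back to C1, a four-membered ring.

Setup for these notes: the saddle point and the minima on both sides were optimised at B3LYP-D3(BJ)/def2-SVP, and every other level below is a single point on those structures. Open questions for later me: how high does the saddle point stand above the two separated ketenes, and how much energy does the step release? How far does each of those numbers differ from one level to the next? I take the levels one functional after another, and within each functional one basis set after another.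

One convention for these notes: what follows is electronic energy at B3LYP-D3(BJ)/def2-SVP in the gas phase wherever nothing else is named, with each barrier counted from the separated molecules. At the level of the optimisation, the step has a barrier in electronic energy above the separated molecules at B3LYP-D3(BJ)/def2-SVP in the gas phase that comes to 20.7 kcal/mol. Its product side comes with a reaction energy of -35.4 kcal/mol in electronic energy between the separate, relaxed molecules of the two sides at B3LYP-D3(BJ)/def2-SVP in the gas phase.

Keeping that functional and changing the basis set, the step has a barrier in electronic energy above the separated molecules at B3LYP-D3(BJ)/def2-TZVP//B3LYP-D3(BJ)/def2-SVP in the gas phase that comes to 22.8 kcal/mol. Its product side here comes with a reaction energy of -28.4 kcal/mol in electronic energy between the separate, relaxed molecules of the two sides at B3LYP-D3(BJ)/def2-TZVP//B3LYP-D3(BJ)/def2-SVP in the gas phase. Written as a shift, in electronic energy in the gas phase, the change from B3LYP-D3(BJ)/def2-SVP to B3LYP-D3(BJ)/def2-TZVP//B3LYP-D3(BJ)/def2-SVP raises the barrier, counted from the separated molecules, by 2.0 kcal/mol.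

Next is a second functional, still with the basis set of the optimisation, where the step has a barrier in electronic energy above the separated molecules at PBE0-D3(BJ)/def2-SVP//B3LYP-D3(BJ)/def2-SVP in the gas phase that comes to 17.5 kcal/mol. The product side carries a reaction energy of -43.3 kcal/mol in electronic energy between the separate, relaxed molecules of the two sides at PBE0-D3(BJ)/def2-SVP//B3LYP-D3(BJ)/def2-SVP in the gas phase. My note on the shift: in electronic energy in the gas phase, the change from B3LYP-D3(BJ)/def2-SVP to PBE0-D3(BJ)/def2-SVP//B3LYP-D3(BJ)/def2-SVP lowers the barrier, counted from the separated molecules, by 3.2 kcal/mol.

Same second functional, other basis set, and the step has a barrier in electronic energy above the separated molecules at PBE0-D3(BJ)/def2-TZVP//B3LYP-D3(BJ)/def2-SVP in the gas phase that comes to 18.5 kcal/mol. The product side comes with a reaction energy of -37.8 kcal/mol in electronic energy between the separate, relaxed molecules of the two sides at PBE0-D3(BJ)/def2-TZVP//B3LYP-D3(BJ)/def2-SVP in the gas phase. For the shift, in electronic energy in the gas phase, the change from B3LYP-D3(BJ)/def2-SVP to PBE0-D3(BJ)/def2-TZVP//B3LYP-D3(BJ)/def2-SVP lowers the barrier, counted from the separated molecules, by 2.2 kcal/mol.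

The last level brings a third functional with a third basis set, and the step has a barrier in electronic energy above the separated molecules at ωB97X-D/6-311+G(d,p)//B3LYP-D3(BJ)/def2-SVP in the gas phase that comes to 22.3 kcal/mol. The product side carries a reaction energy of -35.2 kcal/mol in electronic energy between the separate, relaxed molecules of the two sides at ωB97X-D/6-311+G(d,p)//B3LYP-D3(BJ)/def2-SVP in the gas phase. Once more as a shift, in electronic energy in the gas phase, the change from B3LYP-D3(BJ)/def2-SVP to ωB97X-D/6-311+G(d,p)//B3LYP-D3(BJ)/def2-SVP raises the barrier, counted from the separated molecules, by 1.6 kcal/mol.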